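On the left, `COC(=O)[C:8]#[N+:9][N-:4]C` has a methyl ester group on C8 and a methyl group on N4, and propyne, `C[C:6]#[CH:1]`, has a methyl group on C6 and a hydrogen on C1: `COC(=O)[C:8]#[N+:9][N-:4]C.C[C:6]#[CH:1]>>COC(=O)[c:8]1[n:9][n:4](C)[c:6](C)[cH:1]1`. The step drawn here, read from left to right, is a 1,3-dipolar cycloaddition of a nitrile imine to an alkyne.

Take the nitrile imine as a chain of three atoms, C8, N9 and N4. C8 is the carbon end. It holds the carbonyl carbon of the ester group, carries no hydrogen, and is joined to N9 by a triple bond. N9 stands in the middle with the formal positive charge and has no substituent of its own. N4 is the nitrogen end, with the formal negative charge and its methyl group. The alkyne has two different ends, joined by a triple bond: C1 is the terminal carbon, C6 the inner one.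

Two new bonds form, and the labels say which ends meet. C8-C1 forms between the carbon that holds the ester group and the carbon that holds the hydrogen. N4-C6 forms between the two atoms that hold methyl groups. Drawing the product with alternating bonds, C8-N9 drops to a double bond, and C1-C6 drops to a double bond as well. The ester group and both methyl groups take no part in the bond changes as drawn.

The product is neutral, with a new five-membered ring of two nitrogens and three carbons: C8 bears the ester group, N4 and C6 a methyl group each, and C1 its hydrogen.

Geometries from B3LYP-D3(BJ)/def2-SVP; on them electronic energies in the gas phase, barriers from the separated molecules. At M06-2X/def2-TZVP this step's barrier is 10.5 kcal/mol, at ωB97M-V/def2-TZVP 9.0 kcal/mol: a move by -1.5 kcal/mol. Eight of ten of the 103 steps of its class computed alike show a move between -2.1 kcal/mol and -1.1 kcal/mol, with a median of -1.5 kcal/mol: this step lies inside that span. The barrier at M06-2X/def2-TZVP with the class's median added came within 0.6 kcal/mol of the barrier at ωB97M-V/def2-TZVP in eight of ten or more of these steps: allow for as much on a next step of the class. For this step the sum is 9.0 kcal/mol and the barrier at ωB97M-V/def2-TZVP 9.0 kcal/mol: 0.0 kcal/mol apart, within the allowance.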